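`CO[CH:2]=[C:5]=O.CC(C)[C:6](C)=[C:4]=O>>CO[C@H:2]1[C:5](=O)[C@:6](C)(C(C)C)[C:4]1=O`

`C[CH:2]=[C:5]=O.CC(C)[C:6](C)=[C:4]=O>>CC(C)[C@:6]1(C)[C:5](=O)[C@@H:2](C)[C:4]1=O`

The two reactions shown share their class: either one, taken from left to right as drawn, is a [2+2] cycloaddition of two ketenes to a cyclobutane-1,3-dione.

One group separates the two reactions: the methoxy member carries a methoxy group on C2, and the methyl member carries a methyl group there. The left-hand side of each reaction holds two separate ketenes. One of them is `CO[CH:2]=[C:5]=O` in the methoxy member and `C[CH:2]=[C:5]=O` in the methyl member; its C2 bears a hydrogen and the varied group and is doubly bonded to C5. The other, `CC(C)[C:6](C)=[C:4]=O`, is common to both members; its C6 bears a methyl group and an isopropyl group and is doubly bonded to C4. The right-hand side holds a single molecule, `CO[C@H:2]1[C:5](=O)[C@:6](C)(C(C)C)[C:4]1=O` in the methoxy member and `CC(C)[C@:6]1(C)[C:5](=O)[C@@H:2](C)[C:4]1=O` in the methyl member, a four-membered ring of C2, C5, C6 and C4 in which C4 and C5 are ketone carbons. Two bonds form, C2-C4 and C5-C6. C2-C5 drops to a single bond, and C6-C4 drops to a single bond. The changed group sits directly on C2, an atom whose bonds change: on the left-hand side C2 is the substituted end of a ketene, and on the right-hand side it is a ring carbon bonded to C4 and C5.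

The structures of reactants and products were optimised once, in the gas phase, and both media use them; both reaction energies are defined alike: the difference between the separate, relaxed molecules of the two sides, with the left-hand side subtracted; which member has the lower, that is the more negative, reaction energy is said only for differences above 1.0 kcal/mol; only the medium changes; the reaction energies stay electronic and at B3LYP-D3(BJ)/def2-SVP.

In the gas phase the methoxy member shows a reaction energy of -36.5 kcal/mol, the methyl member one of -32.1 kcal/mol; the two differ by 4.4 kcal/mol, with the methoxy member the lower.

The methoxy member's reaction energy in a conductor-like polarizable continuum model of toluene amounts to -37.7 kcal/mol, the methyl member's to -33.4 kcal/mol: the methoxy member is lower in reaction energy by 4.3 kcal/mol.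

Subtracting the methoxy member's reaction energy from the methyl member's gives the energy of a formal exchange: the methyl member's reaction forwards, the methoxy member's backwards.

Between the gas phase and the conductor-like model of toluene the shifts in reaction energy are -1.2 kcal/mol for the methoxy member, -1.3 kcal/mol for the methyl member: the difference goes from +4.4 kcal/mol to +4.3 kcal/mol, a change of 0.1 kcal/mol.

For this class the count runs over 31 pairs, which draw on 32 reactions: a pair's difference changes by a median of 0.1 kcal/mol, against 1.3 kcal/mol for a reaction energy alone, both as sizes; in eight pairs out of ten the change is 0.2 kcal/mol or less; for the 25 pairs that can be ranked in the gas phase, the ranking in the conductor-like model of toluene is the same in 24, reversed in none and too close to call in 1; this pair is one of the pairs counted for the class.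

For a pair of the class that was not counted, the difference in the conductor-like model of toluene can be put equal to the one in the gas phase, a rule that is off by 0.2 kcal/mol or less eight times out of ten; the ranking is kept in 24 of 25 ranked pairs; single reaction energies are shifted at least twice as much, 1.3 kcal/mol against 0.1 kcal/mol in the median; the 0.2 kcal/mol reflects how the differences scatter, not how accurate the continuum model is.

Carried over unchanged, this pair's difference would be off by 0.1 kcal/mol, within the 0.2 kcal/mol allowed; in the gas phase as in the conductor-like model of toluene, the lower reaction energy belongs to the methoxy member.

How often such an estimate holds was counted on some computed cases of the class; for further cases it may hold less often.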